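A: The step is `C1COC([C@@H:2]2[N:5]=[CH:6][CH2:1]2)O1>>C1COC(/[CH:2]=[N:5]\[CH:6]=[CH2:1])O1`. C1-C2 breaks, and that is the one bond lost; no bond forms between atoms that were apart.

B: What happens at the other atoms of that ring?

A: C1-C6 rises to a double bond, N5-C2 rises to a double bond, and C6-N5 drops to a single bond.

B: Walk me round the ring as drawn, so I can check that.

A: The reactant has a four-membered ring of three carbons and one nitrogen. C2 is bonded to C1 and N5, and C6 is bonded to N5 and C1. The ring's double bond lies between C6 and N5, and C1 is the ring's methylene carbon.

B: And the chain that comes out?

A: With C1-C2 broken, the ring opens to a chain of four atoms: C1, C6, N5, C2 in that sequence. The double bonds join C1 to C6 and N5 to C2, with the single bond between C6 and N5 in the middle. C1 ends as a methylene end.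

B: Do any hydrogens move?

A: None of them. C1 bears two on both sides, C2 and C6 bear one each on both sides, and N5 bears none. No atom has a formal charge in either structure.

B: Where is the substituent?

A: On C2: a dioxolane ring, five-membered with two oxygens, joined through the carbon between those oxygens. None of its bonds is among those that change.

B: What becomes of the stereocentre at C2?

A: C2 is a stereocentre in the reactant and is bonded to three atoms in the product, so the stereocentre is gone. The product is drawn with the dioxolane ring and C6 cis across N5-C2.

B: How high is the barrier to that opening?

A: Energies are electronic, at B3LYP-D3(BJ)/def2-SVP; the barrier is counted from the minimum at the reactant end of the path; each number in a solvent rests on single points at the gas-phase geometries and is set against the gas phase; 0.5 kcal/mol or less counts as about the same. The calculation finds a barrier of 34.1 kcal/mol in the gas phase.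

B: For acetonitrile, the conductor-like model raises the barrier by 0.7 kcal/mol; SMD raises it by 1.5 kcal/mol.

A: For toluene, the conductor-like model raises the barrier by 0.4 kcal/mol; SMD raises it by 1.0 kcal/mol: the first counts as about the same as in the gas phase.

B: Between the two solvents in the conductor-like model the barrier differs by 0.3 kcal/mol, which counts as about the same.

A: The charges are IAO charges. The labelled atoms as drawn are C1, C2, N5 and C6, where C1-C2 breaks, C1-C6 rises to a double bond, N5-C2 rises to a double bond and C6-N5 drops to a single bond. The labelled atoms bear about as much charge, whatever its sign, at the transition state as at the reactant end of the path. Of every 100 steps computed alike whose labelled atoms bear about as much charge, signs aside, at the transition state, acetonitrile in the conductor-like model lowers the barrier in 48, leaves it about the same in 35 and raises it in 17: this step is one of the 17 with the higher barrier; in SMD acetonitrile raises this step's barrier.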